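`CC(=O)/[CH:4]=[N+:9](/C)[O-:8].C[C:3](CO)=[CH2:5]`

You asked: when the group on C3 of the alkene is swapped, what happens to the barrier of this cycloaddition, and what else changes along with it?

Let us begin with the drawing, taking the hydroxymethyl member as our example: `CC(=O)/[CH:4]=[N+:9](/C)[O-:8].C[C:3](CO)=[CH2:5]>>CC(=O)[C@H:4]1[N:9](C)[O:8][CH2:5][C@:3]1(C)CO`. The dipole is the same in all six members: `CC(=O)/[CH:4]=[N+:9](/C)[O-:8]`. Its C4 carries one hydrogen and an acetyl group, and C4 is doubly bonded to N9. N9 bears a methyl group and a formal positive charge, and it is joined to O8, which bears the formal negative charge. One end of the dipole is therefore a carbon with a carbonyl group right next to it, and the other end is an oxygen attached to N9 alone. On the alkene side, C5 is a plain methylene end with two hydrogens. C3 is the inner carbon, and it carries a methyl group in every member, plus the one group that varies.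

Now the bonds. Two bonds form, C4-C3 and O8-C5, so C3 joins C4 and C5 joins O8. At the transition state the reacting atoms C3, C4, N9, O8 and C5 make a ring of five atoms. C4-N9 drops to a single bond, and C3-C5 drops to a single bond. None of this differs from member to member as drawn. Notice where the varied group stands: on C3, one of the atoms that takes up a new bond. In the product it sits on the ring atom next to the one that bears the acetyl group.

The six alkenes fall into three pairs. In the ethoxy member `[CH2:5]=[C:3](C)OCC` and the methoxy member `[CH2:5]=[C:3](C)OC`, an oxygen is bonded straight to C3. In the hydroxymethyl member `[CH2:5]=[C:3](C)CO` and the methoxymethyl member `[CH2:5]=[C:3](C)COC`, a methylene carbon stands between C3 and the oxygen, and that oxygen carries a hydrogen in the first and a methyl group in the second. In the cyclopropyl member `C=C(C)C1CC1` and the ethyl member `C=C(C)CC`, the group holds carbon and hydrogen alone, a three-membered ring in one and a two-carbon chain in the other.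

Before any number, hear how a forecaster reasoned from these drawings. The forecaster reasoned that the acetyl group would make the dipole electron-poor. It reasoned that groups raising the occupied orbitals of the alkene would then speed the reaction. The forecaster expected that the ethoxy and methoxy members would have the lowest barriers because an oxygen lone pair would conjugate directly with the double bond. It thought that ethoxy would stand slightly below methoxy because its chain would be a marginally better donor. The forecaster judged that cyclopropyl would donate through its bent bonds and should be weaker than an alkoxy group. It thought that the hydroxyl of hydroxymethyl could reach an oxygen of the dipole in the transition state and would pull that member below cyclopropyl. Methoxymethyl should come above cyclopropyl with only weak electrostatic contacts from its ether oxygen. Ethyl should be highest of all with its mild inductive donation and no such contacts.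

Now to the calculation, with one convention first: the setting, unless another is named: electronic energy, ωB97M-V/def2-TZVP//B3LYP-D3(BJ)/def2-SVP, the gas phase, with a barrier measured from the separated molecules.

The blind forecast that the barriers would rise in the order the ethoxy member, the methoxy member, the hydroxymethyl member, the cyclopropyl member, the methoxymethyl member and the ethyl member does not hold: in rising order of the barrier in electronic energy above the separated molecules at ωB97M-V/def2-TZVP//B3LYP-D3(BJ)/def2-SVP in the gas phase: the methoxymethyl member, 15.2 kcal/mol, and the hydroxymethyl member, 15.7 kcal/mol, about the same; the cyclopropyl member, 16.8 kcal/mol; the ethyl member, 18.0 kcal/mol; the ethoxy member, 20.9 kcal/mol, and the methoxy member, 21.2 kcal/mol, about the same.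

Across the members the calculation finds a range of 6.0 kcal/mol between the lowest and the highest value of the barrier in electronic energy above the separated molecules at ωB97M-V/def2-TZVP//B3LYP-D3(BJ)/def2-SVP in the gas phase in the series.

Next, look inside the transition state. By bond order is meant the Wiberg bond order in the IAO basis, at B3LYP-D3(BJ)/def2-SVP. Where on the path does the saddle point stand? The transition state is central in all six members.

How evenly do the two new bonds grow? Read this by the three drawn pairs. With oxygen bonded straight to C3, the optimised structures give a synchronicity of 0.88 at the transition state of the ethoxy member and a synchronicity of 0.88 at the transition state of the methoxy member. The two groups with a methylene carbon between C3 and oxygen come with a synchronicity of 0.92 at the transition state of the hydroxymethyl member and a synchronicity of 0.92 at the transition state of the methoxymethyl member. The two groups of carbon and hydrogen alone come with a synchronicity of 0.94 at the transition state of the cyclopropyl member and a synchronicity of 0.95 at the transition state of the ethyl member.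

Now go bond by bond, one alkene at a time, starting with an oxygen-bearing group. C4-C3 has covered 38% of the way to its product bond order at the transition state of the ethoxy member, and O8-C5 has covered 48% of the way to its product bond order. Then a group of carbon and hydrogen alone: C4-C3 has covered 40% of the way to its product bond order at the transition state of the ethyl member, and O8-C5 has covered 44% of the way to its product bond order. At the transition state of the ethyl member, O8-C5 and C4-C3 are about equally far along. The other group of that pair reads in the same way: O8-C5 and C4-C3 are about equally far along at the transition state of the cyclopropyl member.

A distance can be read across the same pairs, and the one to take is the new bond to the dipole's oxygen. With oxygen on C3, the calculation has O8-C5 at 1.95 Å at the transition state of the ethoxy member and O8-C5 at 1.95 Å at the transition state of the methoxy member. The pair with the methylene carbon in between has O8-C5 at 1.98 Å at the transition state of the hydroxymethyl member and O8-C5 at 1.97 Å at the transition state of the methoxymethyl member. The last pair has O8-C5 at 1.98 Å at the transition state of the cyclopropyl member and O8-C5 at 2.00 Å at the transition state of the ethyl member.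

Now the reaction energies, from the separate molecules to the finished ring. In rising order of the reaction energy in electronic energy between the separate, relaxed molecules of the two sides at ωB97M-V/def2-TZVP//B3LYP-D3(BJ)/def2-SVP in the gas phase: the hydroxymethyl member, -33.0 kcal/mol, and the methoxymethyl member, -32.3 kcal/mol, about the same; the cyclopropyl member, -29.9 kcal/mol, and the ethyl member, -29.7 kcal/mol, about the same; the ethoxy member, -26.0 kcal/mol, and the methoxy member, -25.7 kcal/mol, about the same.

Does the reaction energy go along with the barrier here?

Among the six members, in every pair that differs in both, the lower barrier in electronic energy above the separated molecules at ωB97M-V/def2-TZVP//B3LYP-D3(BJ)/def2-SVP in the gas phase goes with the lower reaction energy between the separate, relaxed molecules of the two sides; in one further pair the barrier differs though the reaction energy does not.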